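Start with what the drawing settles, and ask what it leaves open. The nitrile oxide `CC[C:4]#[N+:5][O-:2]` has an ethyl group on C4, and C4 is joined through N5 to O2, the oxygen end. The alkene `N#C/[CH:1]=[CH:8]/Cl` has a cyano group on C1 and a chlorine on C8, each carbon also holding one hydrogen, and the two groups are drawn trans. The two ends of the nitrile oxide are different atoms, and the two alkene carbons bear different groups.

Which end meets which carbon? Two pairings exist. One joins C4 to C8 and O2 to C1, the cyano-bearing carbon at oxygen path: `CC[C:4]#[N+:5][O-:2].N#C/[CH:1]=[CH:8]/Cl>>CC[C:4]1=[N:5][O:2][C@@H:1](C#N)[C@@H:8]1Cl`. The other joins C4 to C1 and O2 to C8, the cyano-bearing carbon at carbon path: `CC[C:4]#[N+:5][O-:2].N#C/[CH:1]=[CH:8]/Cl>>CC[C:4]1=[N:5][O:2][C@@H:8](Cl)[C@@H:1]1C#N`. Each path closes a ring of five atoms, C4, N5, O2, C1 and C8, and the drawn products are `CC[C:4]1=[N:5][O:2][C@@H:1](C#N)[C@@H:8]1Cl` and `CC[C:4]1=[N:5][O:2][C@@H:8](Cl)[C@@H:1]1C#N`. In both, the C1-C8 double bond drops to a single bond and the C4-N5 triple bond drops to a double bond. The drawing alone leaves the next thing to be known unanswered: which pairing has the lower barrier?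

Here is what one would expect from the structures alone. The forecaster judged that the choice would be mostly electronic. The forecaster mistook the carbon end of the nitrile oxide for the nucleophilic end, which is in fact the oxygen, and so reasoned that the carbon end would seek the most electrophilic alkene carbon. It reasoned that this carbon should be C8, the one remote from the cyano group. The forecaster thought that the chlorine would counteract this only in part, as a weak donor whose inductive pull should keep C8 electron-poor. The forecaster argued that the pairing of C4 with C8 would also gain by setting the cyano group next to the ring oxygen. The rival path should gain something in turn from having the chlorine-bearing carbon at oxygen, and the forecaster judged that the two directing effects would partly cancel. The forecaster expected that the path with the cyano-bearing carbon at oxygen would have the lower barrier, and that the competing chlorine effect would keep the two paths from separating further.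

Energies are given in electronic energy at ωB97M-V/def2-TZVP//B3LYP-D3(BJ)/def2-SVP in the gas phase, unless something else is named, and a barrier is counted from the separated molecules. On the order of the two paths: the blind forecast that the cyano-bearing carbon at oxygen path would have the lower barrier does not hold: the barrier in electronic energy above the separated molecules at ωB97M-V/def2-TZVP//B3LYP-D3(BJ)/def2-SVP in the gas phase on the cyano-bearing carbon at oxygen path, 13.9 kcal/mol, is higher than that on the cyano-bearing carbon at carbon path, 11.9 kcal/mol. The blind forecast of 1.5 kcal/mol for the gap by which the cyano-bearing carbon at oxygen path would lie below the other, both barriers taken in electronic energy above the separated molecules at ωB97M-V/def2-TZVP//B3LYP-D3(BJ)/def2-SVP in the gas phase, came out 3.5 kcal/mol too large.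

What separates the two barriers, stated directly? The barrier in electronic energy above the separated molecules at ωB97M-V/def2-TZVP//B3LYP-D3(BJ)/def2-SVP in the gas phase of the cyano-bearing carbon at oxygen path lies 2.0 kcal/mol above that of the cyano-bearing carbon at carbon path. The cyano-bearing carbon at carbon path is favoured over the cyano-bearing carbon at oxygen path, of the paths computed.

A sceptic now wants to look inside the two saddle points, and that needs a yardstick. Bond orders are Wiberg bond orders in the IAO basis and charges are IAO charges, at B3LYP-D3(BJ)/def2-SVP. Where along the path does each saddle point stand? The transition state is early in both paths. Do the paths part in the mean progress of the forming bonds, or in the charges at the two ends of the nitrile oxide? The two paths are about the same in the mean share of their change in bond order that the two forming bonds have made, the charge on C4 and the charge on O2, all at the transition state.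

What remains to compare is how evenly the two forming bonds advance on each path, and how charge is shared over the alkene carbons. The synchronicity at the transition state of the cyano-bearing carbon at carbon path, 0.91, is larger than that at the transition state of the cyano-bearing carbon at oxygen path, 0.77. C1 and C8 are the atoms left to inspect. The calculation has -0.23 e on C1 at the transition state of the cyano-bearing carbon at carbon path and -0.08 e on C8. Beside these stand -0.17 e on C1 at the transition state of the cyano-bearing carbon at oxygen path and -0.14 e on C8.

And what of the drawn products at the far end of each path? The reaction energy in electronic energy between the separate, relaxed molecules of the two sides at ωB97M-V/def2-TZVP//B3LYP-D3(BJ)/def2-SVP in the gas phase on the cyano-bearing carbon at carbon path, -47.8 kcal/mol, is lower than that on the cyano-bearing carbon at oxygen path, -43.6 kcal/mol.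

One more check remains: how far does the comparison of barriers hang on the method that produced the geometries? The barrier in electronic energy above the separated molecules at B3LYP-D3(BJ)/def2-SVP in the gas phase on the cyano-bearing carbon at carbon path, 8.6 kcal/mol, and that on the cyano-bearing carbon at oxygen path, 8.7 kcal/mol, are about the same.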